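On a first look at `C=[CH2:3].C=[C:2](C)[CH:5]=O>>C=[CH:2]C.C=[CH:3][CH:5]=O`, the forecaster thought of an exchange between two alkene carbons. Partner A is `C=[CH2:3]`, which bears C3 and H3, and partner B is `C=[C:2](C)[CH:5]=O`, which bears C2 and C5. Two bonds break, C3-H3 and C2-C5, and two form, C2-H3 and C5-C3; the atoms C2, C5, C3 and H3 make up a ring of four atoms at the transition state.

The forecaster reasoned that two single bonds would trade partners across the alkene carbons, with no allowed cyclic array for the electrons. It reasoned that such a four-center exchange would be forbidden in the orbital sense and that its barrier should be of the kind such forbidden exchanges carry. The forecaster thought that the formyl group could spread some density into its carbonyl and that the methyl on C2 could support partial radical or cationic character there. The forecaster judged that the strong bond of the vinylic hydrogen to C3 would outweigh these aids. The forecaster reasoned that the product pair should be about as stable as the reactant pair, since the alkyl substitution of the two alkenes should stay conserved. A step in such balance should have a central transition state, with both breaking bonds stretched to match. The forecaster concluded with one figure for the barrier and one length for each of C2-C5 and C3-H3.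

Turning to the calculation, energies are given in electronic energy at ωB97M-V/def2-TZVP//B3LYP-D3(BJ)/def2-SVP in the gas phase, unless something else is named, and a barrier is counted from the separated molecules. The computed exchange carries a reaction energy in electronic energy between the separate, relaxed molecules of the two sides at ωB97M-V/def2-TZVP//B3LYP-D3(BJ)/def2-SVP in the gas phase that comes to 1.7 kcal/mol. At the transition state the climb divides into its parts: the 33.2 kcal/mol of electronic energy to distort partner A, the 40.4 kcal/mol of electronic energy to distort partner B and the electronic interaction energy of 5.7 kcal/mol between them add up to the barrier of 79.3 kcal/mol in electronic energy above the separated molecules at B3LYP-D3(BJ)/def2-SVP in the gas phase. In the calculation the climb itself comes out as a barrier of 83.1 kcal/mol in electronic energy above the separated molecules at ωB97M-V/def2-TZVP//B3LYP-D3(BJ)/def2-SVP in the gas phase. The blind forecast of 65.0 kcal/mol for the barrier in electronic energy above the separated molecules at ωB97M-V/def2-TZVP//B3LYP-D3(BJ)/def2-SVP in the gas phase lies 18.1 kcal/mol under the calculated value.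

The geometry of the saddle point comes next. Along the bond that gives up its hydrogen, the path runs from C3-H3 measuring 1.10 Å at the reactant end of the path to C3-H3 measuring 1.39 Å at the transition state. The forecast of 1.45 Å for C3-H3 is 0.06 Å longer than the calculated value and counts as a hit. The bond that carries the formyl group away passes from C2-C5 measuring 1.49 Å at the reactant end of the path to C2-C5 measuring 1.83 Å at the transition state. The forecast of 2.15 Å for C2-C5 is 0.32 Å longer than the calculated value. The new bonds stand at C2-H3 measuring 1.43 Å and C5-C3 measuring 1.80 Å. They end with C2-H3 measuring 1.10 Å at the product end of the path and C5-C3 measuring 1.49 Å.

The motion across the saddle point has a single imaginary frequency of 1498i cm-1. C2-H3 makes up 49% of the stretching of the four forming and breaking bonds in the imaginary mode, and C3-H3 makes up 48% of the stretching of the four forming and breaking bonds in the imaginary mode. For the two carbon-carbon bonds, C5-C3 makes up 2% of the stretching of the four forming and breaking bonds in the imaginary mode, and C2-C5 makes up 2% of the stretching of the four forming and breaking bonds in the imaginary mode.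

The electronic side of the step can now be read. Here bond orders are Wiberg bond orders in the IAO basis and charges are IAO charges, at B3LYP-D3(BJ)/def2-SVP. Across the frontier orbitals, the gap from the HOMO of partner A to the LUMO of partner B at B3LYP-D3(BJ)/def2-SVP, 5.7 eV, is smaller than the gap from the HOMO of partner B to the LUMO of partner A at B3LYP-D3(BJ)/def2-SVP, 7.3 eV. Charge moves between the molecules: partner A has given up 0.22 e of charge at the transition state, and partner B has taken up 0.22 e of charge at the transition state.

There remains the question of how far the four bonds have come. C2-H3 has covered 29% of the way to its product bond order at the transition state, and C5-C3 has covered 54% of the way to its product bond order. C3-H3 has covered 67% of the way to its product bond order, and C2-C5 has covered 48% of the way to its product bond order. The four forming and breaking bonds have made 50% of their change in bond order on average, and the blind forecast that the transition state would be central holds: the transition state is central.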